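Student: In this step, which partner gives up electrons, and how high is the barrier?

Tutor: Begin with the frontier orbitals of the two molecules in the drawn step, `C1C[C:2](=[O+:8][O-:5])C1.N#Cc1ccc(C[SH:9])cc1>>N#Cc1ccc(C[S:9][C:2]2([O:8][OH:5])CCC2)cc1`. Partner A is `[O-:5][O+:8]=[C:2]1CCC1`, which bears C2, O5 and O8, and partner B is `N#Cc1ccc(C[SH:9])cc1`, which bears H9 and S9. For partner A, the calculation places the HOMO of partner A at -6.0 eV at B3LYP-D3(BJ)/def2-SVP and the LUMO of partner A at -1.9 eV at B3LYP-D3(BJ)/def2-SVP. Partner B has the HOMO of partner B at -6.7 eV at B3LYP-D3(BJ)/def2-SVP and the LUMO of partner B at -1.8 eV at B3LYP-D3(BJ)/def2-SVP. Pairing these across the two partners, the gap from the HOMO of partner A to the LUMO of partner B at B3LYP-D3(BJ)/def2-SVP, 4.2 eV, is smaller than the gap from the HOMO of partner B to the LUMO of partner A at B3LYP-D3(BJ)/def2-SVP, 4.9 eV.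

The step drawn here, read from left to right, is an addition of the S-H bond of a single thiol molecule across a carbonyl oxide, computed in the gas phase.

Now read the drawing. C2 belongs to a four-membered ring and carries a double bond to O8, and O8 is joined to O5. O8 bears a formal positive charge and O5 a formal negative one. S9 carries H9 and a methylene group on a benzene ring with a cyano group. Two bonds must form, C2-S9 and O5-H9, and one must break, S9-H9. C2-O8 drops to a single bond. Which way does charge flow at the saddle point? How long are the three bonds there, and how far has each come?

The charges are IAO charges and the bond orders are of Wiberg's kind, in the IAO basis, at B3LYP-D3(BJ)/def2-SVP. On the flow of charge, partner A has given up 0.08 e of charge at the transition state, and partner B has taken up 0.08 e of charge at the transition state. The path starts from S9-H9 at 1.38 Å at the reactant end of the path. The optimised saddle point has C2-S9 at 2.76 Å and O5-H9 at 1.36 Å and S9-H9 at 1.55 Å at the transition state. Its bond orders are a C2-S9 bond order of 0.23, an O5-H9 bond order of 0.33 and an S9-H9 bond order of 0.62. Averaged over the path so far, the three forming and breaking bonds have made 28% of their change in bond order on average, and this is an early transition state. Along the path O5-H9 and S9-H9 change together, and along the path the bonds change in one stage.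

What moves at this point? The structure has a single imaginary frequency of 686i cm-1. Here O5-H9 makes up 58% of the stretching of the three forming and breaking bonds in the imaginary mode, S9-H9 makes up 41% of the stretching of the three forming and breaking bonds in the imaginary mode, and C2-S9 makes up 1% of the stretching of the three forming and breaking bonds in the imaginary mode.

What does it cost to bend each partner into shape? What follows is enthalpy at ωB97M-V/def2-TZVP on geometries from B3LYP-D3(BJ)/def2-SVP in the gas phase, with each barrier counted from the complex of the two partners, wherever nothing else is named. One cost is 7.3 kcal/mol of electronic energy to distort partner A into its transition-state shape at B3LYP-D3(BJ)/def2-SVP in the gas phase. The other is 8.8 kcal/mol of electronic energy to distort partner B into its transition-state shape at B3LYP-D3(BJ)/def2-SVP in the gas phase. Against these costs stands an electronic interaction energy of -27.9 kcal/mol between the two distorted partners at the transition state at B3LYP-D3(BJ)/def2-SVP in the gas phase.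

So how high is the climb? The calculation finds a barrier of 4.0 kcal/mol in enthalpy above the complex of the two partners at ωB97M-V/def2-TZVP//B3LYP-D3(BJ)/def2-SVP in the gas phase. And where does the step end? In the calculation, it ends with a -32.8 kcal/mol reaction energy in enthalpy between the minima at the two ends of the path at ωB97M-V/def2-TZVP//B3LYP-D3(BJ)/def2-SVP in the gas phase.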